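What is the barrier of the step `C[C-:6]=[N+:5]=[C:2](C)C.C[CH3:3]>>C/[CH:6]=[N:5]/[C:2](C)(C)[CH2:3]C` in two kinds of calculation, does this step go with its class, and what is to be allowed for on a next step of that class? The class of this step gathers steps that start from two molecules, drawn from a public data set and recomputed alike, in each of which, as here, a carbon-carbon bond forms, a carbon-hydrogen bond forms, a carbon-hydrogen bond breaks and a carbon-nitrogen double bond becomes a single bond. In the steps of one class the same bonds change and the same ones share an atom; the members have at most 9 non-hydrogen atoms. In `C[C-:6]=[N+:5]=[C:2](C)C`, C6 carries one methyl group and a formal negative charge. Its neighbour N5 carries the formal positive charge and is drawn with a double bond to C6 and another to C2. C2 carries two methyl groups. The partner `C[CH3:3]` is ethane: C3 is one of its carbons, H3 is a hydrogen on C3, and the other carbon is a methyl group on C3. Two bonds form and one breaks. C3-H3 breaks, and H3 passes to C6, where C6-H3 forms. C3 binds to C2 through the new bond C2-C3. C2-N5 drops to a single bond. The two molecules become one, and the drawing of the product carries no formal charges. In `C/[CH:6]=[N:5]/[C:2](C)(C)[CH2:3]C`, C2 bears two methyl groups, an ethyl group and N5, while C6 bears the former H3, its methyl group and a double bond to N5. The geometries come from B3LYP-D3(BJ)/def2-SVP; the barriers, electronic energies in the gas phase, count from the separated molecules. This step's barrier is 33.3 kcal/mol at B3LYP-D3(BJ)/def2-SVP and 36.1 kcal/mol at ωB97M-V/def2-TZVP: it moves by +2.8 kcal/mol. Of its class 54 steps are computed alike: for them that move has a median of +3.3 kcal/mol, and eight of ten lie between +0.2 kcal/mol and +5.4 kcal/mol: this step lies inside that span. For a next step of this class computed alike, add the class's median to its barrier at B3LYP-D3(BJ)/def2-SVP and allow 3.1 kcal/mol either way for the barrier at ωB97M-V/def2-TZVP: eight of ten or more of the counted steps lay inside. Taken as it is, this step's barrier at B3LYP-D3(BJ)/def2-SVP misses the one at ωB97M-V/def2-TZVP by 2.8 kcal/mol; with the median added the sum reads 36.6 kcal/mol and misses by 0.5 kcal/mol: within the allowance. This step is one of the 54 steps counted.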